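The bonds to be made and broken are named by the atom labels of the drawn reaction `CC[C:4]#[N+:3][N-:2][CH:9]=[CH2:1]>>CC[C:4]1=[N:3][N:2]=[CH:9][CH2:1]1`. The step drawn here, read from left to right, is a 1,5-electrocyclisation of an N-vinyl nitrile imine. C4-C1 is the one new bond that has to be made, and no link between two atoms has to be broken outright; the other changes are changes of bond multiplicity within the chain. The reactant is an open chain of five atoms, C1, C9, N2, N3 and C4, with an ethyl group as a branch at one end. C1 is a methylene end, doubly bonded to C9, and C9 carries one hydrogen. C9 is singly bonded to N2, which carries the negative formal charge. N2 is singly bonded to N3, which carries the positive formal charge, and N3 is triply bonded to C4. C4 bears the ethyl group and no hydrogen. The two formal charges stand on neighbouring nitrogen atoms, and the molecule as a whole is neutral. C1 and C4 are the two ends of this chain, and each of them is multiply bonded to its neighbour in the reactant. Along the chain, C9-C1 drops to a single bond and N2-C9 rises to a double bond. C4-N3, triple in the reactant, becomes a double bond. N2-N3 is drawn as a single bond on both sides of the arrow. The product is a neutral five-membered ring closed by C4-C1, with a carbon-nitrogen double bond on each side of N2-N3; C1 is now a ring methylene between C9 and C4, and neither nitrogen bears a formal charge. B3LYP-D3(BJ)/def2-SVP for energies, geometries and harmonic frequencies alike, an ideal gas at 298.15 K and 1 atm; in this class one molecule passes through the saddle point, and barriers count from the reactant at its lowest located minimum. Added here are the changes in zero-point energy and thermal enthalpy and the entropy term, which is minus the temperature times the change in entropy. This reaction's barrier: 17.8 kcal/mol in electronic energy, 18.2 kcal/mol in free energy; the correction is +0.4 kcal/mol. The entropy term alone comes to +1.8 kcal/mol: a single molecule keeps its translation and nearly all its rotation on the way to the saddle point. In the 99 reactions counted for this class the median correction is +0.7 kcal/mol, four in five from -0.1 kcal/mol to +1.2 kcal/mol; here it lies inside that range. Among these reactions a correction of +0.7 kcal/mol brought the electronic barrier to the one in free energy, within a margin of 0.8 kcal/mol, in at least four cases in five. 17.8 kcal/mol plus 0.7 kcal/mol makes 18.5 kcal/mol; computed: 18.2 kcal/mol; the gap, 0.3 kcal/mol, lies inside the margin.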